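`O=[C:1]=[C:9](Cl)Cl.CC[C:2]#[C:4]C1CC1`

Let us begin with the one thing we change: the group on C4. Here is the reaction with the cyclopropyl group in place, atoms labelled: `O=[C:1]=[C:9](Cl)Cl.CC[C:2]#[C:4]C1CC1>>CC[C:2]1=[C:4](C2CC2)[C:9](Cl)(Cl)[C:1]1=O`. For the second member we swap that group for a trimethylsilyl group and touch nothing else, which gives the reactant `CC[C:2]#[C:4][Si](C)(C)C`; the ethyl group on C2 and the other reactant, `O=C=C(Cl)Cl`, stay as they are.

Let us read the drawing. C2 and C4 are the two carbons of the triple bond, and C1 and C9 are the two carbons of the partner's carbon-carbon double bond. Two bonds form, C9-C4 and C1-C2. So the group we varied sits directly on an atom that takes a new bond, and C2, the atom next to it, takes the other one.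

That leaves us with questions on the board. What does the swap do to the barrier? What happens at C9-C4, the bond right at the changed carbon? Does C1-C2, one atom further off, respond as well?

Before we write any energy down, one convention: unless the sentence names something else, read every energy as electronic energy at ωB97M-V/def2-TZVP on geometries from B3LYP-D3(BJ)/def2-SVP in the gas phase and every barrier as measured from the complex of the two partners. In the calculation, going from the trimethylsilyl member to the cyclopropyl member lowers the barrier in electronic energy above the complex of the two partners at ωB97M-V/def2-TZVP//B3LYP-D3(BJ)/def2-SVP in the gas phase by 3.3 kcal/mol, from 15.4 kcal/mol to 12.1 kcal/mol.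

Now to the two transition states, one bond at a time, and for the talk of bonds and charges we fix a second convention: charges are IAO charges and bond orders are Wiberg bond orders in the IAO basis, at B3LYP-D3(BJ)/def2-SVP. C4 carries the group we changed. The bond to look at now is C9-C4, and we ask how long it is at each saddle point. In the optimised structures, C9-C4 at the transition state of the trimethylsilyl member, 2.73 Å, is shorter than that bond at the transition state of the cyclopropyl member, 2.93 Å. Then we turn to C1-C2, with C2 bonded to C4. Here, C1-C2 at the transition state of the trimethylsilyl member, 1.76 Å, is shorter than that bond at the transition state of the cyclopropyl member, 1.84 Å.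

Which of the two new bonds has come further in each member? C1-C2 is further along than C9-C4 at the transition state of the trimethylsilyl member, and at the transition state of the cyclopropyl member, C9-C4 is less advanced than C1-C2. And where on the path do these two saddle points stand? The transition state is early in both members.

Now the charges, beginning with the carbon that bears the group. At the changed carbon itself, the charge on C4 at the transition state of the trimethylsilyl member, -0.21 e, is more negative than that at the transition state of the cyclopropyl member, 0.07 e. At its neighbour, the charge on C2 at the transition state of the trimethylsilyl member, 0.03 e, is more positive than that at the transition state of the cyclopropyl member, 0.00 e. On the partner's side we look at the carbon that also bears the oxygen, and there the charge on C1 at the transition state of the trimethylsilyl member, 0.31 e, and that at the transition state of the cyclopropyl member, 0.31 e, are about the same.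

Where does each path end? Both give a ring ketone with the two chlorines on C9: `CCC1=C(C2CC2)C(Cl)(Cl)C1=O` with the cyclopropyl group, `CCC1=C([Si](C)(C)C)C(Cl)(Cl)C1=O` with the trimethylsilyl group. As computed, the reaction energy in electronic energy between the minima at the two ends of the path at ωB97M-V/def2-TZVP//B3LYP-D3(BJ)/def2-SVP in the gas phase for the cyclopropyl member, -54.3 kcal/mol, is lower than that for the trimethylsilyl member, -44.8 kcal/mol.

Does the C9-C4 distance at the transition state go along with the barrier in this pair?

In this pair the lower barrier in electronic energy above the complex of the two partners at ωB97M-V/def2-TZVP//B3LYP-D3(BJ)/def2-SVP in the gas phase goes with the longer C9-C4 distance at the transition state.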